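Student: How high is the barrier for `CC(C)/[CH:4]=[S+:2]/[O-:9].C[C:5](C)=[CH:8]C=O>>CC(C)[C@@H:4]1[S:2][O:9][C@@H:8](C=O)[C:5]1(C)C`, and what does its transition state look like?

Tutor: The forecaster's first thought on seeing these structures was that the two new contacts should be quite unequal. Keep that in mind while we read the drawing slowly. The step drawn here, read from left to right, is a 1,3-dipolar cycloaddition of a sulfine (a thiocarbonyl oxide) to an alkene. Partner A is `CC(C)/[CH:4]=[S+:2]/[O-:9]`, which bears S2, C4 and O9, and partner B is `C[C:5](C)=[CH:8]C=O`, which bears C5 and C8. As drawn, S2 carries a formal positive charge and O9 a formal negative charge, and S2 stands between C4 and O9. C4 bears an isopropyl group, C5 bears two methyl groups, and C8 bears the aldehyde group. C4-C5 and O9-C8 are the two bonds that form. C4-S2 drops to a single bond, and C5-C8 drops to a single bond. The product holds a five-membered ring of C4, S2, O9, C8 and C5, with the formal charges gone.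

Now let us walk through the forecast, made from this drawing alone. The forecaster reasoned that a bond between two heavily substituted carbons would be kept long at the transition state. It reasoned that O9 would be the more nucleophilic end of the dipole, and it mistook C8, beside the aldehyde group, for the electron-poor end of the alkene, which in this enal is the β carbon, C5. The forecaster concluded that O9-C8 should be considerably shorter than C4-C5 at that point. The forecaster argued that the barrier would come from distorting both partners toward the ring. It expected the substituents on C4 and C5 to push the barrier up, and it expected the electron-poor alkene and the exothermic ring closure to hold it down. The forecaster judged that both new bonds would still be short of their final lengths at the transition state, and that the pi systems would be only partly disrupted. It concluded that the transition state should be central.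

Now to the calculation. The saddle point here is the exo one, with the aldehyde's carbonyl group s-cis to the reacting C5-C8 double bond, and its reacting atoms form a ring of five atoms. It has a single imaginary frequency of 426i cm-1, and the path has a single stage. C4-C5 makes up 71% of the stretching of the two forming bonds in the imaginary mode, and O9-C8 makes up 29% of the stretching of the two forming bonds in the imaginary mode.

Take the carbon-carbon contact. The optimised structure has a C4-C5 distance of 2.06 Å at the transition state. The forecast of 2.45 Å for C4-C5 came out 0.39 Å too long. The finished bond comes to a C4-C5 distance of 1.56 Å at the product end of the path.

Across the ring, the same structure has an O9-C8 distance of 2.19 Å at the transition state. The forecast of 2.00 Å for O9-C8 came out 0.19 Å too short. The finished bond there comes to an O9-C8 distance of 1.42 Å at the product end of the path.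

Bond orders are the next measure, and by bond order is meant the Wiberg bond order in the IAO basis, by charge the IAO charge, at B3LYP-D3(BJ)/def2-SVP. The two forming bonds show a C4-C5 bond order of 0.50 at the transition state and an O9-C8 bond order of 0.33. The remaining three carry a C4-S2 bond order of 1.21, a C5-C8 bond order of 1.33 and an S2-O9 bond order of 1.15. C4-C5 has made 52% of its change in bond order, and O9-C8 has made 34% of its change in bond order. The two forming bonds have made 43% of their change in bond order on average. Where does that put the saddle point on the path? The blind forecast that the transition state would be central holds: the saddle point is central.

Between the partners, partner A has taken up 0.05 e of charge at the transition state, and partner B has given up 0.05 e of charge at the transition state. Now the frontier orbitals. The gap from the HOMO of partner A to the LUMO of partner B at B3LYP-D3(BJ)/def2-SVP, 4.9 eV, and the gap from the HOMO of partner B to the LUMO of partner A at B3LYP-D3(BJ)/def2-SVP, 4.9 eV, are about the same.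

Energies come last. What follows is electronic energy at ωB97M-V/def2-TZVP on geometries from B3LYP-D3(BJ)/def2-SVP in the gas phase wherever nothing else is named, with each barrier counted from the separated molecules. Distortion is the price of reaching that geometry, and the electronic distortion energy of partner A at B3LYP-D3(BJ)/def2-SVP in the gas phase, 17.3 kcal/mol, and that of partner B, 16.8 kcal/mol, are about the same. Against it stands an electronic interaction energy of -23.5 kcal/mol between the two distorted partners at the transition state at B3LYP-D3(BJ)/def2-SVP in the gas phase. Over the whole step, the calculation arrives at a reaction energy in electronic energy between the separate, relaxed molecules of the two sides at ωB97M-V/def2-TZVP//B3LYP-D3(BJ)/def2-SVP in the gas phase that comes to -29.3 kcal/mol. The climb itself carries two figures. One is a 10.7 kcal/mol barrier in electronic energy above the separated molecules at B3LYP-D3(BJ)/def2-SVP in the gas phase. The other is a 22.5 kcal/mol barrier in electronic energy above the separated molecules at ωB97M-V/def2-TZVP//B3LYP-D3(BJ)/def2-SVP in the gas phase. The blind forecast of 19.0 kcal/mol for the barrier in electronic energy above the separated molecules at ωB97M-V/def2-TZVP//B3LYP-D3(BJ)/def2-SVP in the gas phase came out 3.5 kcal/mol too low.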